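In `CC(C)[CH2:6][CH2:2][NH2:1]>>[NH2+:1]=[CH-:2].CC(C)[CH3:6]`, C6-H2 forms. In the same step C2-H2 breaks and C2-C6 breaks. The steps classed with this one are steps that start from one molecule, taken from two public data sets and computed anew; they share one pattern of bonds with it: a carbon-hydrogen bond forms, a carbon-carbon bond breaks, a carbon-hydrogen bond breaks and a carbon-nitrogen single bond becomes a double bond. Membership goes by the changing bonds and by which of them share an atom, not by what else the molecule bears; the largest member has 10 non-hydrogen atoms.

The reactant `CC(C)[CH2:6][CH2:2][NH2:1]` is isopentylamine, a neutral open-chain primary amine. N1 carries two hydrogens and is joined by a single bond to C2. C2 is a methylene carbon: it carries H2 and one further hydrogen, and its remaining bond runs to C6. C6 is a second methylene carbon, and its other carbon neighbour is the branching carbon of an isopropyl group. H2 passes from one end of the C2-C6 bond to the other. At the saddle point three of the four named atoms, C2, H2 and C6, form a ring, and N1 lies outside it. One molecule gives two. In isobutane, `CC(C)[CH3:6]`, C6 is now a methyl carbon with the former H2 as its new hydrogen, and this product carries no formal charge. The other product, `[CH-:2]=[NH2+:1]`, holds a single carbon atom. There C2 bears one hydrogen and a formal negative charge, and C2-N1 rises to a double bond. N1 bears two hydrogens and a formal positive charge, on the atom next to the negative carbon.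

The geometries come from B3LYP-D3(BJ)/def2-SVP; the barriers, electronic energies in the gas phase, count from the minimum at the reactant end of the path. 96.4 kcal/mol at B3LYP-D3(BJ)/def2-SVP, 97.2 kcal/mol at ωB97M-V/def2-TZVP: this step's barrier moves by +0.8 kcal/mol between the two. Over 94 steps of the class, computed alike, that change has a median of +5.3 kcal/mol; its middle eight tenths run from +0.8 kcal/mol to +9.3 kcal/mol: this step lies at the lower edge of that span. For a next step of this class computed alike, add the class's median to its barrier at B3LYP-D3(BJ)/def2-SVP and allow 4.5 kcal/mol either way for the barrier at ωB97M-V/def2-TZVP: in the class itself that held for eight of ten or more of the steps. If nothing is added, this step's barrier at B3LYP-D3(BJ)/def2-SVP is 0.8 kcal/mol off the one at ωB97M-V/def2-TZVP; the class's median added gives a sum of 101.7 kcal/mol, 4.5 kcal/mol away: within the allowance; on this step the median added makes the miss larger, not smaller. This step belongs to the 94 steps counted.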